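Start with the drawing. The first substrate, `CCC(=O)[C:7]1=[CH:3][O:5][C:1]1(C)C`, is a four-membered ring with one oxygen in it. Two methyl groups sit on C1, O5 links C1 to C3, C3 carries a hydrogen and a double bond to C7, and C7 carries a propanoyl group and closes the ring back to C1. The second substrate, `C[C:1]1(C)[O:5][CH:3]=[C:7]1Cl`, has the same ring and the same two methyl groups, with a chlorine on C7 where the propanoyl group stood. Nothing else differs.

Both substrates open as drawn here for the propanoyl member: `CCC(=O)[C:7]1=[CH:3][O:5][C:1]1(C)C>>CCC(=O)[C:7]([CH:3]=[O:5])=[C:1](C)C`. O5-C1 breaks, O5-C3 rises to a double bond, C7-C1 rises to a double bond, and C3-C7 drops to a single bond. The group that varies stands on C7, and its neighbour C1 is one end of the breaking bond.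

For anyone planning to make either ring-opened product, three things are open. How high is the barrier with each group on C7? How far has O5-C1 gone at each transition state? Where does each step end?

Take the barrier first. Energies are given in electronic energy at ωB97M-V/def2-TZVP//B3LYP-D3(BJ)/def2-SVP in the gas phase, unless something else is named, and a barrier is counted from the reactant at its lowest located minimum. In the calculation, going from the propanoyl member to the chloro member raises the barrier in electronic energy above the reactant at its lowest located minimum at ωB97M-V/def2-TZVP//B3LYP-D3(BJ)/def2-SVP in the gas phase by 5.0 kcal/mol, from 23.5 kcal/mol to 28.5 kcal/mol.

Now the breaking bond, the one bond the drawing has coming apart. For this question, the bond orders are of Wiberg's kind, in the IAO basis, at B3LYP-D3(BJ)/def2-SVP. In the optimised transition states, the share of its change in bond order that O5-C1 has made at the transition state of the chloro member, 55%, is smaller than that at the transition state of the propanoyl member, 63%. Placed along the path, the transition state of the propanoyl member is late, and the transition state of the chloro member is central.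

Then the end of the step, once the ring has opened. Here the calculation has it that the reaction energy in electronic energy between the reactant and the product, each at its lowest located minimum at ωB97M-V/def2-TZVP//B3LYP-D3(BJ)/def2-SVP in the gas phase for the propanoyl member, -12.9 kcal/mol, is higher than that for the chloro member, -21.9 kcal/mol.

Back to the two barriers for a final look: the barrier in electronic energy above the reactant at its lowest located minimum at B3LYP-D3(BJ)/def2-SVP in the gas phase for the propanoyl member, 19.7 kcal/mol, is lower than that for the chloro member, 24.6 kcal/mol.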